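`c1c(c([c:9]c(c1OC)OC)N(C[CH:1]=[CH2:7])C(=O)N1[C@H](c2ccc(F)cc2)CC(C=C1)=O)C`

We put two labels on the board, C7-C9 and C7-C1, and beside them the step that concerns them: `c1c(c([c:9]c(c1OC)OC)N(C[CH:1]=[CH2:7])C(=O)N1[C@H](c2ccc(F)cc2)CC(C=C1)=O)C>>C1=CC(C[C@@H](c2ccc(cc2)F)N1C(N1C[CH:1][CH2:7][c:9]2c1c(C)cc(OC)c2OC)=O)=O`. C7-C9 is the one new bond as drawn, and nothing is drawn as broken. C7-C1 is a double bond in the reactant and drops to a single bond in the product. The drawing shows a six-membered ring closure by an aryl radical onto an allyl group.

Let us read what surrounds these atoms. C9 bears the radical in the reactant, on an aromatic ring, and its two ring neighbours carry a methoxy group and the nitrogen. That nitrogen holds the allyl group through a methylene carbon, then C1, then the terminal carbon C7. The nitrogen also holds a carbonyl group, and beyond it stands a ring with a ketone and a fluorophenyl group. In the product C1 bears the radical, and the new ring runs through C9, C7, C1, the methylene carbon, the nitrogen and the ring carbon attached to it.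

Now we ask: how far apart are C7 and C9 at the saddle, and how long is C7-C1 there? The computation gives C7-C9 at 2.30 Å at the saddle point, next to C7-C1 measuring 1.35 Å in the transition structure. Beside these we write C7-C1 measuring 1.32 Å in the path's first minimum. For the new ring we note C7-C9 at 1.51 Å at the end of the path, with a C7-C1 distance of 1.49 Å at the product end.

How high is the climb, then, and where does the step finish? For the energies, the zero is the starting minimum, in gas-phase free energy (low modes treated after Grimme, at 298 K and 1 atm). Both geometries and energies were produced by OrbMol v2, which is a neural network potential. The calculation yields a barrier of 6.4 kcal/mol. For the step as a whole we have a reaction energy of -36.9 kcal/mol, from start to end of the path. The path was followed from one starting conformer. The potential imitates ωB97M-V with def2-TZVPD.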